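`O=[C:1]=[CH:2]F.CC(C)[CH:3]=[O:8]>>CC(C)[C@H:3]1[C@H:2](F)[C:1](=O)[O:8]1`

`O=[C:1]=[CH:2]Cl.CC(C)[CH:3]=[O:8]>>CC(C)[C@@H:3]1[C@@H:2](Cl)[C:1](=O)[O:8]1`

The two reactions drawn here belong to one class: read from left to right, each is a [2+2] cycloaddition of a ketene with a carbonyl compound to a beta-lactone.

In both reactions the aldehyde is the same molecule, with an isopropyl group on its carbonyl carbon C3, which is doubly bonded to O8. In both, the other partner is a ketene, whose central carbon C1 is doubly bonded to a terminal oxygen and to C2. Two new bonds form, C2-C3 and C1-O8, and no bond is drawn as breaking. C2-C1 drops to a single bond, and C3-O8 drops to a single bond. The one group that is changed stands on C2: fluorine in the fluoro member, chlorine in the chloro member. C2 is itself a reacting atom, and it keeps its hydrogen. Each product holds a four-membered ring. That ring runs through C1, C2, C3 and O8, with the halogen on C2, the isopropyl group on C3 and the terminal oxygen still doubly bonded to C1.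

All barriers here are electronic energies in the gas phase; both levels use one set of geometries, optimised at B3LYP-D3(BJ)/def2-SVP; for either member a barrier is the height above the separated molecules; gaps of 1.0 kcal/mol or less are left uncalled.

The barriers at B3LYP-D3(BJ)/def2-SVP are 8.0 kcal/mol for the fluoro member and 12.5 kcal/mol for the chloro member; between the two lies a gap of 4.5 kcal/mol, the fluoro member being the lower.

At B3LYP-D3(BJ)/def2-TZVP one finds a barrier of 9.4 kcal/mol for the fluoro member and of 14.3 kcal/mol for the chloro member: the fluoro member has the lower barrier, by 4.9 kcal/mol.

Between B3LYP-D3(BJ)/def2-SVP and B3LYP-D3(BJ)/def2-TZVP the two barriers move by +1.4 kcal/mol (the fluoro member) and +1.8 kcal/mol (the chloro member): the gap (the chloro member's barrier less the fluoro member's) goes from +4.5 kcal/mol to +4.9 kcal/mol and so moves by 0.4 kcal/mol.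

With 461 pairs of 357 reactions of this class counted, the sizes of the moves have these medians: 2.8 kcal/mol for a barrier, 0.4 kcal/mol for a gap; for eight of ten gaps the move is 0.8 kcal/mol or less; of the 338 pairs whose gap is called at B3LYP-D3(BJ)/def2-SVP, the order at B3LYP-D3(BJ)/def2-TZVP is the same in 323, the reverse in none and too close to call in 15; this pair is among those counted.

Should a further pair of this class come up, the gap at B3LYP-D3(BJ)/def2-SVP carries over to B3LYP-D3(BJ)/def2-TZVP as it is, within 0.8 kcal/mol in eight cases of ten; a barrier by itself moves by 2.8 kcal/mol in the median, at least twice as far as a gap (0.4 kcal/mol); what is counted is what the change of level does to a pair's gap, not the error of either level.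

For this pair the gap's move is 0.4 kcal/mol: within the 0.8 kcal/mol that covers eight cases of ten; the fluoro member has the lower barrier at B3LYP-D3(BJ)/def2-SVP and at B3LYP-D3(BJ)/def2-TZVP alike: the order holds.

How often such an estimate holds was counted on some computed cases of the class; for further cases it may hold less often.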